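Every bond and every configured ring carbon of this amide persists across the step, and start and end share one drawing: `c1ccc[c:4](c1-c1ccc(cc1)SC)[C@H:2]1[CH2:10][CH2:1][C@@H:6]([CH2:9][C@@H:8]1[C:3](=[O:7])NCC#N)[F:5]`. The moving part is the six-membered carbon ring C2-C10-C1-C6-C9-C8, which carries the biaryl group through C4 on C2, the carboxamide through C3 on C8, and F5 on C6; the amide nitrogen bears a cyanomethyl group, and the far aryl ring bears a methylthio group. The motion is a cyclohexane ring moving out of its chair. C4 on C2 is equatorial, F5 on C6 is equatorial and C3 on C8 is equatorial in the starting chair. The origin of both energies and geometries is a neural network potential, OrbMol v2.

The forecaster took the all-equatorial chair as having no axial strain to release and reckoned that leaving it would cost about what the unsubstituted ring costs. The main adjustment, in that view, came from the neighbouring C2 and C8, whose biaryl and carboxamide groups sat gauche in the chair and could pass through an eclipsed arrangement as the torsion about C2-C8 changed, pushing the barrier slightly above the parent value. The forecaster then reasoned that the twist-boat could open a comfortable dihedral between the two groups, returning part of that cost. F5 was judged too small to matter sterically, although the forecaster allowed that in the twist-boat it might approach the amide hydrogen, and that the aryl rings might offer that hydrogen a weak contact as well. Such contacts, the forecaster concluded, would offset the added strain in the end form, leaving it near the parent value or slightly under it, while the transition region gained less from them and kept its barrier slightly above the parent.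

The potential was fitted to ωB97M-V/def2-TZVPD. The two minima are a chair and a twist-boat. Values are gas-phase electronic energy, measured from the starting minimum, where nothing else is named. The path crosses a saddle point 10.5 kcal/mol above the start in electronic energy and carries a barrier of 10.4 kcal/mol in free energy at 298 K, low modes after Grimme. The path was followed from a single initial conformer. On the barrier in electronic energy the forecaster named 11.5 kcal/mol, which is 1.0 kcal/mol too high. The ring's puckering amplitude is 0.58 Å in the chair, 0.58 Å at the saddle and 0.74 Å in the twist-boat. C8-C3 turns as well on the way. Counted from the start, the final form is 3.8 kcal/mol higher in electronic energy, and in free energy at 298 K, end minus start is 3.8 kcal/mol. The guess of 5.2 kcal/mol for the end minus the start in electronic energy lay 1.4 kcal/mol too high. The twist-boat is held by a barrier of 6.7 kcal/mol in electronic energy for the way back. The step stops before the other chair, which was not calculated.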